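Which bonds change in the step `C=C/[CH:2]=[N+:5](/C)[O-:6].C[C:1]([N+](=O)[O-])=[CH2:7]>>C=C[C@@H:2]1[N:5](C)[O:6][CH2:7][C@@:1]1(C)[N+](=O)[O-]`, and what barrier does the calculation give for it? The step drawn here, read from left to right, is a 1,3-dipolar cycloaddition of a nitrone to an alkene.

In the nitrone, C2 bears one hydrogen and a vinyl group, and a double bond joins it to N5. N5 bears a methyl group and O6 and has a formal positive charge. O6 is bonded to N5 alone and has a formal negative charge. The reacting atoms of the nitrone are therefore the chain C2, N5, O6, with the vinyl group directly on one end and the methyl group on the nitrogen in the middle.

In the alkene, C1 bears a methyl group and a nitro group, and a double bond joins it to C7, a methylene end with two hydrogens. Both substituents of the alkene stand on C1, and C7 has none.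

Two bonds form. C2-C1 is the new bond between the carbon with the vinyl group and the carbon with the methyl and nitro groups. O6-C7 is the new bond between the nitrone oxygen and the methylene end. The other pairing of the ends, C2 with C7 and O6 with C1, is not the one drawn here. C2-N5 drops to a single bond, and C1-C7 drops to a single bond. The vinyl double bond and the nitro group are drawn unchanged.

At the saddle point the reacting atoms form a ring of five atoms, and the shape is endo.

New in the product is a five-membered ring closed by the two new bonds. C2 and C1 are now stereocentres, each drawn with one configuration, and N5 and O6 carry no formal charge.

Counted from the separated molecules: electronic energies, gas phase, geometries from B3LYP-D3(BJ)/def2-SVP throughout. The barrier of this step: 12.8 kcal/mol at B3LYP/def2-SVP; 3.2 kcal/mol at B3LYP-D3(BJ)/def2-SVP; the move, -9.6 kcal/mol. The 299 steps of its class computed alike show -8.6 kcal/mol in the median for that change, eight of ten between -10.1 kcal/mol and -7.3 kcal/mol: this step lies inside that span. For a next step of this class computed alike: add the class's median to the barrier at B3LYP/def2-SVP and allow for 1.5 kcal/mol: so near the sum came to the barrier at B3LYP-D3(BJ)/def2-SVP in eight of ten or more of these steps. For this step too the sum came within the allowance: 4.2 kcal/mol, 1.0 kcal/mol from its barrier at B3LYP-D3(BJ)/def2-SVP.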